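Which bonds have to be made and which broken can be read from the labelled reaction: `C/[N+:9]([CH2-:4])=[CH:1]\C.C[C:3]#[C:6]Br>>C[N:9]1[CH2:4][C:6](Br)=[C:3](C)[C@@H:1]1C`. As drawn, from left to right, this step is a 1,3-dipolar cycloaddition of an azomethine ylide to an alkyne. Two bonds have to be made, C1-C3 and C4-C6, and neither exists in the partners as drawn. No bond is drawn as breaking outright: C1-N9 drops to a single bond, and C3-C6 passes from a triple to a double bond. The ylide has three atoms in its reacting chain: C1, N9 and C4. N9 stands in the middle with a formal positive charge and carries a methyl group of its own. C4 is a methylene end with a formal negative charge, singly bonded to N9. C1 is joined to N9 by a double bond and bears one hydrogen and a methyl group, and the drawing fixes the geometry of that double bond. The alkyne has two reacting atoms, which differ in what they carry: C3 bears a methyl group and C6 a bromine atom. The partners are paired end to end: C1 of the ylide meets the methyl-bearing C3 of the alkyne, and the methylene end C4 meets the bromine-bearing C6. Neither partner contains a ring as drawn. The product holds one ring of five atoms, closed by the two new bonds. In it the formal charges are gone, the double bond lies between the carbons bearing methyl and bromine, and C1 is a stereocentre with its configuration drawn. Counted from the complex of the two partners: electronic energies, gas phase, geometries from B3LYP-D3(BJ)/def2-SVP throughout. A complex of the two molecules lies 5.6 kcal/mol below them at B3LYP-D3(BJ)/def2-SVP, and the saddle point 3.1 kcal/mol below them: counted from the separated molecules the barrier would be negative, so the barriers here count from the complex. The depth of the complex is no sharp number here: in a double-zeta basis close partners borrow each other's basis functions, and that lowers both the complex and the transition state by a few kcal/mol against the separated molecules. This step's barrier reads 2.5 kcal/mol at B3LYP-D3(BJ)/def2-SVP and 3.1 kcal/mol at ωB97M-V/def2-TZVP, a move by +0.6 kcal/mol. Of its class 137 steps are computed alike: for them that move has a median of +1.1 kcal/mol, and eight of ten lie between 0.0 kcal/mol and +1.7 kcal/mol: this step lies inside that span. The barrier at B3LYP-D3(BJ)/def2-SVP with the class's median added came within 1.1 kcal/mol of the barrier at ωB97M-V/def2-TZVP in eight of ten or more of these steps: allow for as much on a next step of the class. For this step too the sum came within the allowance: 3.6 kcal/mol, 0.5 kcal/mol from its barrier at ωB97M-V/def2-TZVP; without the median added the miss is 0.6 kcal/mol; this step is itself among the 137 steps counted.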